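`C[C:3]([CH3:4])=[CH:7][CH-:5][N+:10]#[C:1]c1ccc(C#N)cc1`

H4-C1 has to be made and H4-C4 has to be broken in the reaction as drawn, `C[C:3]([CH3:4])=[CH:7][CH-:5][N+:10]#[C:1]c1ccc(C#N)cc1>>C[C:3](=[CH2:4])/[CH:7]=[CH:5]\[N:10]=[CH:1]\c1ccc(C#N)cc1`. The step drawn here, read from left to right, is a [1,6] shift of hydrogen from a methyl group, cis to the dipole on the far carbon of the vinyl group, to the nitrile carbon of a C-vinyl nitrile ylide, giving a 2-azatriene. The reactant is the nitrile ylide, an open chain of six atoms, C4, C3, C7, C5, N10 and C1, with a formal negative charge on C5 and a formal positive charge on N10. C3 bears two methyl groups, and the carbon of one of them is C4, which carries H4. C1 carries the para-cyanophenyl group and no hydrogen, and a triple bond joins it to N10. The product is a neutral chain with three double bonds along the same six atoms. On this side the former H4 stands on C1, and C4 is a methylene end with two hydrogens. C4-C3 rises to a double bond, C3-C7 drops to a single bond, and C7-C5 rises to a double bond. The triple bond at N10 is drawn as a double bond on the product side, and the formal charges on C5 and N10 are gone. The new double bond between C7 and C5 is drawn with C3 and N10 cis, and the double bond at N10 is drawn with C5 and the para-cyanophenyl group trans. Energies, geometries and harmonic frequencies alike come from B3LYP-D3(BJ)/def2-SVP, gas phase; throughout this class one molecule becomes another; each reaction energy is the difference between the reactant and the product, each at its lowest located minimum: what the product side has, less what the reactant side has; each species counts as an ideal gas at 1 atm, 298.15 K; what is called the entropy term is minus the temperature times the change of entropy: plus where entropy is lost, minus where it is gained. The correction of this step is +3.0 kcal/mol: its reaction energy is -25.1 kcal/mol in electronic energy and -22.1 kcal/mol in free energy. The correction splits into +0.8 kcal/mol from zero-point energy and thermal enthalpy and +2.2 kcal/mol from the entropy term. Over all 17,607 computed steps in which one molecule becomes another, whatever their class, none larger than 26 non-hydrogen atoms, the corrections have their median at +0.1 kcal/mol; -1.6 kcal/mol to +3.1 kcal/mol holds four in five; without a class to go by, the rule by the count of molecules gives the estimate: the electronic reaction energy itself, with a margin of 3.0 kcal/mol. The 166 steps counted for this class have their median correction at +2.2 kcal/mol, and four in five of the corrections lie between +1.3 kcal/mol and +3.2 kcal/mol; the step told here stands inside that range. To estimate the reaction energy in free energy of a further step of this class, add 2.2 kcal/mol to its electronic reaction energy and allow a margin of 1.0 kcal/mol (how far that range reaches from its median: at least four in five of the counted steps stay within that margin); the two margins come from how far the corrections scatter; the error of the level itself is in neither. This step by the count of molecules: -25.1 kcal/mol unchanged, against -22.1 kcal/mol from the calculation, a gap of 3.0 kcal/mol, inside the count's margin of 3.0 kcal/mol. The class's rule on this step: -25.1 kcal/mol plus 2.2 kcal/mol gives -22.9 kcal/mol, which lies 0.8 kcal/mol from the computed -22.1 kcal/mol, inside the class's margin of 1.0 kcal/mol; here the class's rule comes nearer.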